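`Fc1ccc([N:4]=[N+:6]=[N-:7])cc1.c1ccc([N:2]=[C:9]=[S:5])cc1`

Each partner carries one phenyl ring on a nitrogen atom. A fluorinated phenyl ring sits on N4, at one end of the azide chain of N4, N6 and N7, and an unsubstituted phenyl ring sits on N2, directly next to C9 in the chain of N2, C9 and S5. The reaction as drawn is `Fc1ccc([N:4]=[N+:6]=[N-:7])cc1.c1ccc([N:2]=[C:9]=[S:5])cc1>>Fc1ccc(-[n:4]2[n:6][n:7][s:5]/[c:9]2=[N:2]\c2ccccc2)cc1`. Two bonds form, N4-C9 and N7-S5, and they close a five-membered ring of N4, N6, N7, S5 and C9. C9-S5 and N4-N6 each drop to a single bond, and N2 stays outside the ring, attached to C9. The step drawn here, read from left to right, is a 1,3-dipolar cycloaddition of an organic azide to an isothiocyanate. This way round at the carbon-sulfur double bond is one of several ways in which these two partners could add: at either double bond of the isothiocyanate group, and either way round at each; calculation alone does not settle which way such partners take in an experiment.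

The saddle point and the minima on both sides of it were optimised at B3LYP-D3(BJ)/def2-SVP, and each further level in this discussion is a single point on those same geometries. Two questions stand open for this one saddle point. What happens to the barrier when the level changes, and by how much? And where does the product lie at each level? The setting, unless another is named: electronic energy, B3LYP-D3(BJ)/def2-SVP, the gas phase; a barrier is measured from the separated molecules.

Four further levels come in, two sharing one basis set and two sharing another. Beginning with the first pair, from B3LYP-D3(BJ)/def2-SVP to M06-2X/6-311+G(d,p)//B3LYP-D3(BJ)/def2-SVP the barrier, counted from the separated molecules, rises by 4.7 kcal/mol; both barriers are in electronic energy in the gas phase. For the other member of that pair, from B3LYP-D3(BJ)/def2-SVP to ωB97X-D/6-311+G(d,p)//B3LYP-D3(BJ)/def2-SVP the barrier, counted from the separated molecules, rises by 5.2 kcal/mol; both barriers are in electronic energy in the gas phase. Turning to the second pair, from B3LYP-D3(BJ)/def2-SVP to PBE0-D3(BJ)/def2-TZVP//B3LYP-D3(BJ)/def2-SVP the barrier, counted from the separated molecules, rises by 3.0 kcal/mol; both barriers are in electronic energy in the gas phase. For its other member, from B3LYP-D3(BJ)/def2-SVP to ωB97M-V/def2-TZVP//B3LYP-D3(BJ)/def2-SVP the barrier, counted from the separated molecules, rises by 4.1 kcal/mol; both barriers are in electronic energy in the gas phase.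

Those are the shifts; the barriers themselves come next, in the same sequence. The starting point is an 18.9 kcal/mol barrier above the separated molecules, in electronic energy at B3LYP-D3(BJ)/def2-SVP in the gas phase. The first pair opens with a 23.6 kcal/mol barrier above the separated molecules, in electronic energy at M06-2X/6-311+G(d,p)//B3LYP-D3(BJ)/def2-SVP in the gas phase. Its second member gives a 24.1 kcal/mol barrier above the separated molecules, in electronic energy at ωB97X-D/6-311+G(d,p)//B3LYP-D3(BJ)/def2-SVP in the gas phase. The second pair opens with a 21.9 kcal/mol barrier above the separated molecules, in electronic energy at PBE0-D3(BJ)/def2-TZVP//B3LYP-D3(BJ)/def2-SVP in the gas phase. Its second member gives a 23.0 kcal/mol barrier above the separated molecules, in electronic energy at ωB97M-V/def2-TZVP//B3LYP-D3(BJ)/def2-SVP in the gas phase.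

The remaining question concerns the product, `Fc1ccc(-n2nns/c2=N\c2ccccc2)cc1`, set against the two separate reactants, and the levels are taken in the same sequence once more. The calculation assigns the step a -10.7 kcal/mol reaction energy between the separate, relaxed molecules of the two sides, in electronic energy at B3LYP-D3(BJ)/def2-SVP in the gas phase. The first pair opens with a -13.1 kcal/mol reaction energy between the separate, relaxed molecules of the two sides, in electronic energy at M06-2X/6-311+G(d,p)//B3LYP-D3(BJ)/def2-SVP in the gas phase. Its second member gives a -12.5 kcal/mol reaction energy between the separate, relaxed molecules of the two sides, in electronic energy at ωB97X-D/6-311+G(d,p)//B3LYP-D3(BJ)/def2-SVP in the gas phase. The second pair opens with a -16.8 kcal/mol reaction energy between the separate, relaxed molecules of the two sides, in electronic energy at PBE0-D3(BJ)/def2-TZVP//B3LYP-D3(BJ)/def2-SVP in the gas phase. Its second member gives a -17.0 kcal/mol reaction energy between the separate, relaxed molecules of the two sides, in electronic energy at ωB97M-V/def2-TZVP//B3LYP-D3(BJ)/def2-SVP in the gas phase.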